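`C[N:8]1[C:9](=[O:4])[C:1](=O)[C:6](Cl)=[C:3]1c1c(F)c(F)c(F)c(F)c1F>>C/[N:8]=[C:3](\c1c(F)c(F)c(F)c(F)c1F)[C:6](Cl)=[C:1]=O.[C-:9]#[O+:4]`

`CC(C)(C)[C:3]1=[C:6](Cl)[C:1](=O)[C:9](=[O:4])[N:8]1C>>CC(C)(C)/[C:3](=[N:8]\C)[C:6](Cl)=[C:1]=O.[C-:9]#[O+:4]`

Taken from left to right as drawn, each of the two reactions is a loss of carbon monoxide from a pyrrole-2,3-dione to an imidoylketene.

The pentafluorophenyl member and the tert-butyl member share one ring and one set of bond changes. On the left-hand side of each stands a five-membered ring of N8, C9, C1, C6 and C3, with a methyl group on N8, a chlorine on C6, carbonyl groups at C9 and C1, and a double bond C6-C3. On the right-hand side stand two molecules: an open-chain imidoylketene and carbon monoxide. The open chain runs from N8 through C3 and C6 to C1, and C9 with O4 forms the carbon monoxide. Two bonds break: N8-C9 and C9-C1, the two ring bonds that hold C9, and the ring is gone. N8-C3 rises to a double bond, the imine of the product. C1-C6 rises to a double bond, the carbon-carbon part of the ketene. C6-C3 drops to a single bond. C9-O4 rises to a triple bond. No bond joins two atoms that were apart on the left-hand side.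

The one group that is changed sits on C3: a pentafluorophenyl ring in the pentafluorophenyl member, a tert-butyl group in the tert-butyl member. On the left-hand side it is attached to the ring carbon C3; on the right-hand side, to the imine carbon C3. That places it on an atom whose bonds change, through N8-C3 and C6-C3, and next to N8, one end of the broken N8-C9.

What is compared throughout is the electronic reaction energy in the gas phase; reactants and products keep the structures optimised at B3LYP-D3(BJ)/def2-SVP, at whichever level their energy is computed; one definition serves both members: right-hand side less left-hand side, taken between the separate, relaxed molecules of the two sides; lower means further towards the negative; at 1.0 kcal/mol or less apart, two reaction energies are too close to call.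

For the reaction energy at B3LYP-D3(BJ)/def2-SVP the calculation returns 43.8 kcal/mol for the pentafluorophenyl member and 48.0 kcal/mol for the tert-butyl member: the pentafluorophenyl member is lower in reaction energy by 4.2 kcal/mol.

The pentafluorophenyl member's reaction energy at B3LYP-D3(BJ)/def2-TZVP amounts to 35.1 kcal/mol, the tert-butyl member's to 39.8 kcal/mol: a difference of 4.7 kcal/mol, and the pentafluorophenyl member lies lower.

Subtracting the pentafluorophenyl member's reaction energy from the tert-butyl member's gives the energy of a formal exchange: the tert-butyl member's reaction forwards, the pentafluorophenyl member's backwards.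

On going from B3LYP-D3(BJ)/def2-SVP to B3LYP-D3(BJ)/def2-TZVP the reaction energy of the pentafluorophenyl member shifts by -8.7 kcal/mol, the one of the tert-butyl member by -8.2 kcal/mol: the difference goes from +4.2 kcal/mol to +4.7 kcal/mol, a change of 0.5 kcal/mol.

From 158 reactions of this class 252 pairs were formed and counted: one reaction energy shifts by 9.0 kcal/mol and a pair's difference by 0.3 kcal/mol (median sizes); in eight pairs out of ten the difference changes by 0.6 kcal/mol at most; ranking is possible at B3LYP-D3(BJ)/def2-SVP for 196 pairs: at B3LYP-D3(BJ)/def2-TZVP the ranking comes out the same in 187, opposite in none, too close to call in 9; the pairs counted for the class include this pair.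

In the case of one more pair from this class, the difference at B3LYP-D3(BJ)/def2-TZVP can be put equal to the one at B3LYP-D3(BJ)/def2-SVP, a rule that is off by 0.6 kcal/mol or less eight times out of ten; the ranking is kept in 187 of 196 ranked pairs; for a single reaction energy the median shift is 9.0 kcal/mol: at least twice a difference's 0.3 kcal/mol; what is measured is the change of level, not the error of either level.

The rule, applied to this pair, misses by 0.5 kcal/mol, within the 0.6 kcal/mol allowed; at B3LYP-D3(BJ)/def2-SVP as at B3LYP-D3(BJ)/def2-TZVP, the lower reaction energy belongs to the pentafluorophenyl member.

How often such an estimate holds was counted on some computed cases of the class; for further cases it may hold less often.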